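`C=[CH:9]C.[H]/N=[C:5](/C)[N:7](C)N`

The bonds to be made and broken, C5-C9, N7-H9, C9-H9 and N7-C5, belong to this reaction: `C=[CH:9]C.[H]/N=[C:5](/C)[N:7](C)N>>C[NH:7]N.[H]/N=[C:5](/C)[C:9](=C)C`. In this step a carbon-carbon bond forms, a hydrogen-nitrogen bond forms, a carbon-hydrogen bond breaks and a carbon-nitrogen bond breaks; the steps of its class, steps that start from two molecules, taken from a public data set and computed anew, all share this pattern of bonds between the same elements. Of a structure only the changing bonds, and which of them have an atom in common, decide on membership; 10 non-hydrogen atoms is the largest member's size.

What are the two molecules? One is propene, `C=[CH:9]C`. Its reacting carbon C9 is the central carbon of the alkene, and it carries a double bond to a methylene end, a methyl group and H9. The other is an amidine, `[H]/N=[C:5](/C)[N:7](C)N`. Its C5 carries a double bond to an imine nitrogen with one hydrogen on it, a methyl group and N7. Besides C5, N7 carries a methyl group and an amino group.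

Which atoms exchange partners? The hydrogen H9 passes from carbon to nitrogen: C9-H9 breaks and N7-H9 forms. In the same step N7-C5 breaks and C5-C9 forms. At the saddle point C5, C9, H9 and N7 form a ring of four atoms.

What is new in the products? One product is methylhydrazine, `C[NH:7]N`, in which N7 now bears the former H9 where C5 stood. The other is an imine, `[H]/N=[C:5](/C)[C:9](=C)C`, in which the new bond joins C5 to C9, and C9 is now an alkene carbon with no hydrogen on it.

On geometries from B3LYP-D3(BJ)/def2-SVP throughout: electronic energies in the gas phase, with barriers from the separated molecules. From B3LYP/def2-SVP to B3LYP-D3(BJ)/def2-SVP this step's barrier goes from 82.8 kcal/mol to 74.4 kcal/mol: by -8.4 kcal/mol. Among the 130 steps of its class computed alike the median move is -6.1 kcal/mol; between -7.7 kcal/mol and -4.8 kcal/mol lie eight of ten: this step lies under the lower end of that span. The barrier at B3LYP-D3(BJ)/def2-SVP of a next step computed alike is estimated by its barrier at B3LYP/def2-SVP with the class's median added, give or take 1.6 kcal/mol: the sum lay that near in eight of ten or more of the steps counted. With nothing added this step's barrier at B3LYP/def2-SVP lies 8.4 kcal/mol from the one at B3LYP-D3(BJ)/def2-SVP; the class's median brings it to 76.7 kcal/mol, which is 2.3 kcal/mol off: outside the allowance. The 130 steps counted include this step.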